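What happens at the bonds in `[C@@H]1(c2c(cccc2)OCC1)NC(=O)C[N:8]1CCNC(=O)C1.C[CH2:5][Br:9]>>C[CH2:5][N@@+:8]1(CC(=O)N[C@@H]2CCOc3ccccc32)CCNC(=O)C1.[Br-:9]`?

Let us read the drawing together. The substrate carries a six-membered ring with two nitrogen atoms and one carbonyl group. N8 is bonded to three carbons and bears no hydrogen. Two of those carbons are methylene groups that sit next to a carbonyl group, one in the ring and one in the side chain, and the side chain goes on to an amide. On the other partner, C5 is a methylene carbon holding a methyl group and Br9. Two bonds change: N8-C5 forms and C5-Br9 breaks. In the products N8 carries a positive charge and Br9 stands alone as bromide.

The step is a substitution of halide by a tertiary amine.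

From these structures the forecaster reasoned that N8 would be a weak nucleophile for a tertiary amine. It expected the two carbonyl neighbours to pull electron density from N8. It thought the methyl group on C5 would add to the cost. The forecaster argued that separating charge would be costly with only the molecule itself to support the ion pair. It expected some relief from the side-chain amide hydrogen reaching toward the departing bromine. It assumed that bringing two molecules together would cost free energy on top of the electronic barrier. The forecaster pictured a late transition state with C5-Br9 strongly stretched and N8-C5 only moderately longer than its final length.

Now to the geometries. The bromoethane has a C5-Br9 length of 1.96 Å at the path's start. The saddle point shows lengths of 2.02 Å for N8-C5 and 2.52 Å for C5-Br9 in the transition state. On the other side of the step stands N8-C5 at 1.52 Å at the path's end. On the nitrogen side, the blind forecast of 2.08 Å for N8-C5 at the saddle point proved 0.06 Å too long. The guess of 2.55 Å for C5-Br9 proved 0.03 Å too long.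

Next, the bonding at the saddle point. Charges and Wiberg bond orders are those of GFN2-xTB. As for bond orders, the calculation shows N8-C5 with a bond order of 0.33 in the transition state and C5-Br9 with a bond order of 0.53. Which partner gives electrons? The substrate has given up charge at the saddle point, and the bromoethane has taken up charge at the transition state.

What is the barrier?

Behind both geometries and energies stands a neural network potential named OrbMol v2. Barriers start from the isolated molecules, as gas-phase free energy (298 K and 1 atm, low modes after Grimme), unless noted. The calculation arrives at a 37.7 kcal/mol barrier. The blind guess of 33.0 kcal/mol for the barrier turned out 4.7 kcal/mol too low. The path started from a single initial conformer. The potential was fitted to ωB97M-V with def2-TZVPD.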